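What does the reaction of pyridazine with chloroethyne make and break, and how far is its reaction energy corrected? As drawn in `c1c[cH:6][n:2][n:7][cH:9]1.Cl[C:5]#[CH:4]>>Cl[c:5]1[cH:6]cc[cH:9][cH:4]1.[N:7]#[N:2]`, the ring carbons C6 and C9 each carry one hydrogen and stand next to the adjacent ring nitrogens, C6 bonded to N2 and C9 to N7, while the alkyne carries chlorine on C5 and hydrogen on C4. The step drawn here, read from left to right, is a Diels-Alder reaction of a triazine or pyridazine with an alkyne in which dinitrogen leaves in the same kinetic step. From the saddle point the path followed at this level leads down to the aromatic ring and dinitrogen and passes the bicyclic adduct's geometry without stopping at a minimum. On the left stand pyridazine, `c1c[cH:6][n:2][n:7][cH:9]1`, a six-membered ring with two adjacent nitrogens, and chloroethyne, `[CH:4]#[C:5]Cl`, a two-carbon alkyne. On the right stand chlorobenzene, `Cl[c:5]1[cH:6]cc[cH:9][cH:4]1`, a six-membered ring of carbons bearing one chlorine, and dinitrogen, `[N:7]#[N:2]`. Two bonds form: C9-C4 and C6-C5, each joining a ring carbon of pyridazine to a carbon of the alkyne. Two bonds break: C9-N7 and N2-C6, and these cut N2 and N7 out of the ring. N7-N2, a ring bond in pyridazine, is the triple bond of dinitrogen on the right. C4-C5, the triple bond of the alkyne, is a ring bond of chlorobenzene on the right. In this class two molecules become two others; the level is B3LYP-D3(BJ)/def2-SVP in the gas phase, for geometries and harmonic frequencies too; both reaction energies are differences between the separate, relaxed molecules of the two sides, product side less reactant side; each species counts as an ideal gas at 1 atm, 298.15 K. This step's reaction energy: -106.8 kcal/mol in electronic energy, -104.9 kcal/mol in free energy; the correction is +1.9 kcal/mol. By itself the entropy term is +1.1 kcal/mol: no molecule is gained or lost, so little free motion is traded for vibration or back; the rest of the correction, +0.8 kcal/mol, is zero-point energy and thermal enthalpy. Class aside, over 2,071 computed steps in which two molecules become two others, none larger than 23 non-hydrogen atoms, the median of the corrections is +1.9 kcal/mol and four in five fall between +0.1 kcal/mol and +3.7 kcal/mol; for a similar step of a class not counted here: add 1.9 kcal/mol to its electronic reaction energy; margin 1.8 kcal/mol. A step run backwards has the opposite correction, though, so that estimate holds only for steps like those counted. Narrowed to this class (156 counted steps) the median correction is +3.9 kcal/mol and four in five fall between +2.1 kcal/mol and +4.9 kcal/mol; the step told here stands under that range. On a further step of the class the estimate of the reaction energy in free energy is its electronic reaction energy plus 3.9 kcal/mol, give or take 1.8 kcal/mol, as far as that range reaches from the median; such a margin covers the correction alone and says nothing of how accurate either reaction energy is. On this step the rule by the count of molecules gives -104.9 kcal/mol, which is the computed value to the tenth. The class's rule, worked likewise: -106.8 kcal/mol plus 3.9 kcal/mol gives -102.9 kcal/mol, 2.0 kcal/mol from the computed -104.9 kcal/mol, outside the class's margin of 1.8 kcal/mol; on this step the rule by the count of molecules is the closer of the two.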